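`O=[C:1]1[CH2:8][C@H:4](c2ccc(Br)cc2)[O:3]1>>O=[C:1]=[O:3].Brc1ccc([CH:4]=[CH2:8])cc1`

`O=[C:1]1[CH2:8][C@H:4](c2ccc(C(F)(F)F)cc2)[O:3]1>>O=[C:1]=[O:3].FC(F)(F)c1ccc([CH:4]=[CH2:8])cc1`

As drawn, from left to right, either reaction is a loss of carbon dioxide from a beta-lactone ([2+2] cycloreversion to an alkene).

The 4-bromophenyl member and the 4-(trifluoromethyl)phenyl member start from the same ring, and the same atoms react in each. That ring is a beta-lactone of four atoms: three carbons and one oxygen. C1 is the carbonyl carbon, bonded to the exocyclic oxygen, to the ring oxygen O3 and to the methylene carbon C8. C8 is bonded in turn to C4, a stereocentre that carries one hydrogen and an aryl group, and C4 closes the ring to O3.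

Two ring bonds break in each reaction, C8-C1 and C4-O3, and these two share no atom. No bond forms between atoms that were apart in the reactant. The remaining two ring bonds stay in place: C8-C4 rises to a double bond, and O3-C1 rises to a double bond.

The one change is the group on C4, which is 4-bromophenyl in one member and 4-(trifluoromethyl)phenyl in the other. C4 is an atom that loses a bond, the one to O3, and the aryl group sits directly on it. The part that differs, a bromine atom or a trifluoromethyl group, stands further off, para on the phenyl ring.

Each reaction gives carbon dioxide, built from C1, O3 and the exocyclic oxygen. The second product is an alkene of C4 and C8 that keeps the aryl group on C4.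

The two barriers have one kind of zero: the reactant at its lowest located minimum; every barrier below is computed at B3LYP-D3(BJ)/def2-SVP in the gas phase; which barrier is the lower is said only for gaps over 1.0 kcal/mol; the geometries come from B3LYP-D3(BJ)/def2-SVP for both kinds of energy, the harmonic frequencies from the same level; a free energy here means 298.15 K and an ideal gas at 1 atm for every molecule.

The 4-bromophenyl member's barrier stands at 32.0 kcal/mol and the 4-(trifluoromethyl)phenyl member's at 33.7 kcal/mol in electronic energy: the two lie 1.7 kcal/mol apart, and the 4-bromophenyl member has the lower barrier.

In free energy one finds a barrier of 29.1 kcal/mol for the 4-bromophenyl member and of 30.5 kcal/mol for the 4-(trifluoromethyl)phenyl member: the two lie 1.4 kcal/mol apart, and the 4-bromophenyl member has the lower barrier.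

With the change of the kind of energy the 4-bromophenyl member's barrier moves by -2.9 kcal/mol and the 4-(trifluoromethyl)phenyl member's by -3.2 kcal/mol: the gap (the 4-(trifluoromethyl)phenyl member's barrier less the 4-bromophenyl member's) goes from +1.7 kcal/mol to +1.4 kcal/mol and so moves by 0.3 kcal/mol.

Among 196 counted pairs that 106 reactions of the class form, the same change of the kind of energy moves a barrier by 3.1 kcal/mol in the median and a pair's gap by 0.3 kcal/mol, sizes without sign; eight of ten gaps move by 0.7 kcal/mol or less; among the 151 pairs with a called gap in electronic energy the order is the same in free energy for 142, the other way round for none and too close to call for 9; the count holds this pair too.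

Where a further pair of the class comes in, the gap in electronic energy stands for the gap in free energy, give or take 0.7 kcal/mol in eight cases of ten; against a gap's 0.3 kcal/mol, a barrier's own median move is 3.1 kcal/mol: twice as much or more; none of these numbers says how accurate the harmonic treatment is.

Worked on this pair: a move of 0.3 kcal/mol, within the 0.7 kcal/mol that eight of ten keep; the pair's order holds: the 4-bromophenyl member has the lower barrier in electronic energy and in free energy.

How often such an estimate holds was counted on some computed cases of the class; for further cases it may hold less often.

Outside that comparison, on the same geometries, the more reliable ωB97M-V/def2-TZVP gives electronic barriers of 39.2 kcal/mol for the 4-bromophenyl member and 40.7 kcal/mol for the 4-(trifluoromethyl)phenyl member.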